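`O[C:6](O)=[O:4].C=[C:8]=[CH:7][OH:2]>>C=[C:8]([C:6](O)(O)[OH:4])[CH:7]=[O:2]`

Of the three carbons of the cumulated chain that bears the hydroxyl group, is it the central one that is most negative at the transition state, of the three places?

As drawn, a hydroxyallene meets carbonic acid, and the product is an enal whose alpha carbon bears a carbon with three hydroxyl groups. C6-C8 forms, O4-H2 forms, O2-H2 breaks. In the labelled structures partner A is `C=[C:8]=[CH:7][OH:2]`, which bears H2, O2, C7 and C8, and partner B is `[O:4]=[C:6](O)O`, which bears O4 and C6. In the calculation the reactant end of the path is one complex in which the two partners lie side by side.

Atom by atom, the IAO charge, at B3LYP-D3(BJ)/def2-SVP, in e at the reactant end of the path, then at the transition state, then at the product end: C8 -0.06, -0.17, -0.07; C7 0.02, 0.20, 0.25; O2 -0.47, -0.40, -0.38; H2 0.35, 0.34, 0.35; O4 -0.52, -0.55, -0.56; C6 0.68, 0.64, 0.58.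

C8 is the central carbon of the allene, joined to the terminal methylene group on one side and to C7 on the other; of the three places it is at the transition state that C8 is most negative: by 0.11 e against the reactant end of the path, by 0.10 e against the product end.

C7 is the carbon that holds the hydroxyl oxygen O2 and becomes the aldehyde carbon of the product; on the way to the transition state C7 has become more positive by 0.18 e: the largest such shift among the named atoms.

For the allene fragment with its hydroxyl group, set against the acid, partner A as a whole bears a net charge of +0.13 e at the transition state: it has given up that much negative charge to the other partner.

The Wiberg bond orders (IAO basis, at B3LYP-D3(BJ)/def2-SVP) of the bonds that change, again at the reactant end of the path, the transition state and the product end: C6-C8 0.00, 0.42, 0.92; O4-H2 0.10, 0.36, 0.78; O2-H2 0.76, 0.50, 0.08; C8-C7 1.86, 1.38, 1.06; C7-O2 1.03, 1.42, 1.83; C6-O4 1.62, 1.29, 0.98.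

The synchronicity at the transition state is 0.94: it is counted only over the bonds that form or break (C6-C8, O4-H2 and O2-H2), not over those that only change their order, and 1 would mean that all of them have gone through the same share of their change in bond order.

The Wiberg orders of an atom's own changing bonds, summed at the reactant end of the path, then at the transition state, then at the product end: C8 (C6-C8 and C8-C7): 1.86, 1.80, 1.98, with a value at the transition state that is neither its lowest nor its highest by as much as 0.10; C7 (C8-C7 and C7-O2): 2.89, 2.80, 2.89, with less than 0.10 between the three.

Of every 100 named atoms, in the steps computed for this set as this one was, that have two or more changing bonds and are more negative at the transition state than at either end of the path, the sum of these bonds' orders is lowest at the transition state, by 0.10 or more against both ends, in 95, neither lowest nor highest by that much in 5, and highest in 0; C8 is one of the 5 in which it is neither.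

The ring of six reacting atoms, closed through H2 between the two oxygens, is reached over a 25.0 kcal/mol barrier in electronic energy above the separated molecules at ωB97M-V/def2-TZVP//B3LYP-D3(BJ)/def2-SVP in the gas phase.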